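I start with the drawing and with what sits on the reacting atoms. Here is the chloro member: `Cl[C:5]1=[CH:4][CH:7]=[CH:9]C1.FC[CH:3]=[O:2]>>FC[C@@H:3]1[C@@:5]2(Cl)C[C@H:9]([CH:7]=[CH:4]2)[O:2]1`. I read it atom by atom. The ring partner is `Cl[C:5]1=[CH:4][CH:7]=[CH:9]C1`, a five-membered ring with two double bonds. C5 carries the chlorine and is double-bonded to C4. C7 is double-bonded to C9. C4 is joined to C7 by a single bond. A methylene closes the ring between C9 and C5. C4, C7 and C9 each carry one hydrogen and nothing else.

The other molecule is the aldehyde `[O:2]=[CH:3]CF`. Its carbonyl carbon C3 carries a hydrogen and a fluoromethyl group. Its oxygen O2 carries nothing further. So the group on C5 and the fluoromethyl group on C3 stand on the two carbons that get joined.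

Now I commit to the bonds. C5-C3 forms. C9-O2 forms. Those are the two new bonds. The old double bonds have to shift as well. C3-O2 drops to a single bond. C5-C4 drops to a single bond. C7-C9 drops to a single bond. C4-C7 rises to a double bond. At the transition state of each member, the reacting atoms C5, C4, C7, C9, O2 and C3 form a ring of six atoms. I check that against the product `FC[C@H:3]1[O:2][C@H:9]2[CH:7]=[CH:4][C@:5]1(Cl)C2`. The old methylene now bridges C5 and C9. C5 has four neighbours, none of them hydrogen: the chlorine, C4, C3 and the methylene.

What varies? The group on C5, and nothing else. The aldehyde stays fixed. The ethyl member starts from `CC[C:5]1=[CH:4][CH:7]=[CH:9]C1`, the methyl member from `C[C:5]1=[CH:4][CH:7]=[CH:9]C1`, and the methoxy member from `CO[C:5]1=[CH:4][CH:7]=[CH:9]C1`. I sort them by the atom bonded to C5. Ethyl and methyl put a carbon there. Chloro puts a chlorine there. Methoxy puts an oxygen there. In all four the group stands directly on a reacting atom, the one that takes up C3. The ethyl group reaches one carbon beyond the atom on C5.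

What should that do to the barrier? The forecaster reasoned that electrons would flow from the diene into the carbonyl. It reasoned that anything lifting the occupied pi system of the diene would lower the barrier. The forecaster expected that the methoxy group would give the lowest barrier, because its oxygen lone pair should push density into the diene. It judged that methyl and ethyl would be weaker donors and nearly equal electronically. Ethyl should come slightly above methyl, because its further carbon would have to be accommodated next to C3. The forecaster expected that the chloro group would give the highest barrier, because it should withdraw density and lower the pi energy of the diene.

Now I need energies. What follows is electronic energy at ωB97M-V/def2-TZVP on geometries from B3LYP-D3(BJ)/def2-SVP in the gas phase, with each barrier counted from the separated molecules, wherever nothing else is named. The blind forecast that the barriers would rise in the order the methoxy member, the methyl member, the ethyl member and the chloro member does not hold: in rising order of the barrier in electronic energy above the separated molecules at ωB97M-V/def2-TZVP//B3LYP-D3(BJ)/def2-SVP in the gas phase: the methyl member, 16.5 kcal/mol, and the ethyl member, 16.6 kcal/mol, about the same; the chloro member, 17.9 kcal/mol; the methoxy member, 19.1 kcal/mol.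

I note the span. The calculation has a range of 2.6 kcal/mol between the lowest and the highest value of the barrier in electronic energy above the separated molecules at ωB97M-V/def2-TZVP//B3LYP-D3(BJ)/def2-SVP in the gas phase in the series. Beside it stands a range of 2.2 kcal/mol between the lowest and the highest value of the barrier in electronic energy above the separated molecules at B3LYP-D3(BJ)/def2-SVP in the gas phase in the series.

Which quantity changes from member to member along with those barriers? I ask about one at a time. The reaction energy comes first. Closing the new ring, the calculation lines up the members in rising order of the reaction energy in electronic energy between the separate, relaxed molecules of the two sides at ωB97M-V/def2-TZVP//B3LYP-D3(BJ)/def2-SVP in the gas phase: the ethyl member, -14.7 kcal/mol, and the methyl member, -14.7 kcal/mol, and the chloro member, -14.0 kcal/mol, about the same; the methoxy member, -8.8 kcal/mol.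

Next comes the geometry of the saddle point. One convention enters now. Charges are IAO charges and bond orders are Wiberg bond orders in the IAO basis, at B3LYP-D3(BJ)/def2-SVP. Where does each saddle point sit on the path? The transition state is central in all four members.

I take the new carbon-oxygen bond. In the optimised structures, in rising order of the length of C9-O2 at the transition state: the methoxy member, 1.99 Å; the chloro member, 2.05 Å, and the ethyl member, 2.05 Å, and the methyl member, 2.05 Å, about the same. Now the new carbon-carbon bond, member by member. The optimised structures hold C5-C3 at 1.98 Å at the transition state of the chloro member and C5-C3 at 1.99 Å at the transition state of the ethyl member. Beside them stand C5-C3 at 1.99 Å at the transition state of the methyl member and C5-C3 at 1.97 Å at the transition state of the methoxy member.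

Charges are what I test now. I begin at C5, the atom that carries the group. In the calculation, in rising order of the charge on C5 at the transition state: the chloro member, -0.01 e; the ethyl member, 0.02 e, and the methyl member, 0.02 e, about the same; the methoxy member, 0.20 e. Does the charge on C5 at the transition state go along with the barrier?

Among the four members, in three of the five pairs that differ in both, the lower barrier in electronic energy above the separated molecules at ωB97M-V/def2-TZVP//B3LYP-D3(BJ)/def2-SVP in the gas phase goes with the more negative charge on C5 at the transition state, in the other two with the more positive: the two do not go one way together.

Now I move to C3, the carbonyl carbon. In rising order of the charge on C3 at the transition state: the methoxy member, 0.10 e; the chloro member, 0.13 e, and the ethyl member, 0.13 e, and the methyl member, 0.13 e, about the same.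

The two atoms of the other new bond remain, and I read them member by member. For the oxygen I get O2 with a charge of -0.47 e at the transition state of the chloro member and O2 with a charge of -0.47 e at the transition state of the ethyl member. Then come O2 with a charge of -0.47 e at the transition state of the methyl member and O2 with a charge of -0.46 e at the transition state of the methoxy member. For the ring carbon I get C9 with a charge of 0.01 e at the transition state of the chloro member and C9 with a charge of 0.01 e at the transition state of the ethyl member. Then come C9 with a charge of 0.01 e at the transition state of the methyl member and C9 with a charge of 0.00 e at the transition state of the methoxy member.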